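`COC(=O)C[C:6]#[N+:3][S-:7].N#CC[CH:8]=[CH2:5]`

Notes to self, one step only. Bonds to make: C6-C5 and S7-C8, in the step `COC(=O)C[C:6]#[N+:3][S-:7].N#CC[CH:8]=[CH2:5]>>COC(=O)C[C:6]1=[N:3][S:7][C@@H:8](CC#N)[CH2:5]1`. No bond is drawn as breaking outright. C6-N3 is drawn triple on the left and double on the right, and C5-C8 is drawn double on the left and drops to a single bond on the right.

Left-hand molecule, `COC(=O)C[C:6]#[N+:3][S-:7]`: a chain of three atoms, C6, N3 and S7, with a formal plus on N3 and a formal minus on S7. C6 carries a methylene that leads to the ester group, and S7 has no other neighbour. Right-hand molecule, `[CH2:5]=[CH:8]CC#N`: C8 and C5 are the two alkene carbons. C5 is a bare methylene end, and C8 holds one hydrogen and a methylene bearing the cyano group.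

Joining C6 to C5 and S7 to C8 ties the two chains up at both ends, so a ring closes through C6, N3, S7, C8 and C5. The product `COC(=O)C[C:6]1=[N:3][S:7][C@@H:8](CC#N)[CH2:5]1` holds a five-membered ring. N3 and S7 carry no formal charge in the drawn ring, and C8 is a stereocentre as drawn. The ester group and the cyano group stay on their side chains, drawn alike on both sides.

The step drawn here, read from left to right, is a 1,3-dipolar cycloaddition of a nitrile sulfide to an alkene.

Conventions for these notes: energies are given in electronic energy at B3LYP-D3(BJ)/def2-SVP in the gas phase, unless something else is named, and a barrier is counted from the complex of the two partners. Also, by bond order is meant the Wiberg bond order in the IAO basis.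

Now along the path, from the reactant end. At the start of the stretch, look at C6 and C5, and at S7 and C8. 3% into the stretch of the path in which the bonds change, the electronic energy at B3LYP-D3(BJ)/def2-SVP in the gas phase stands at 5.9 kcal/mol above the complex of the two partners; C6-C5 is 2.66 Å long (bond order 0.05), S7-C8 is 3.02 Å long (0.06).

Where does the transition state lie? The transition state lies at 33% of the stretch of the path in which the bonds change.

How high does the path stand there? In the calculation the climb comes out as a barrier of 11.1 kcal/mol in electronic energy above the complex of the two partners at B3LYP-D3(BJ)/def2-SVP in the gas phase. Beside it stands a barrier of 14.4 kcal/mol in electronic energy above the complex of the two partners at ωB97M-V/def2-TZVP//B3LYP-D3(BJ)/def2-SVP in the gas phase.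

How far have the bond changes come at that saddle point? Judged by how far the bond changes have come at the transition state, 27% on average (under 40% early, over 60% late), the transition state is early; the per cent of the stretch says where it lies on the way, which is another measure. The path runs in one stage.

Beyond the transition state, the atoms to watch are again C6, C5, S7 and C8. 73% into the stretch of the path in which the bonds change, the electronic energy at B3LYP-D3(BJ)/def2-SVP in the gas phase stands at 11.6 kcal/mol below the complex of the two partners; C6-C5 is 1.63 Å long (bond order 0.90), S7-C8 is 2.47 Å long (0.71).

Note that the point at 73% of that stretch is not the path's end: its energy stands 26.6 kcal/mol above the minimum at the product end of the path. The step carries a reaction energy in electronic energy between the minima at the two ends of the path at B3LYP-D3(BJ)/def2-SVP in the gas phase that comes to -38.2 kcal/mol. For steps of this kind the more reliable ωB97M-V/def2-TZVP puts the reaction energy about 10 kcal/mol lower than B3LYP-D3(BJ)/def2-SVP does, which would make it about -48 kcal/mol for this step.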